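Which bonds have to be made and broken in `Fc1cccc([C@H:8]([CH:5]=[CH2:1])[O:9][C:2]#[N:7])c1>>Fc1cccc(/[CH:8]=[CH:5]\[CH2:1][N:7]=[C:2]=[O:9])c1`?

N7-C1 has to be made and O9-C8 has to be broken, and those two are the only bonds that appear or vanish outright. As drawn, from left to right, this step is a [3,3]-sigmatropic rearrangement of an allylic cyanate or thiocyanate to an isocyanate or isothiocyanate.

Start with the reactant and read it from its labels. C8 is a stereocentre, drawn with one configuration, and it bears four things: a hydrogen, a benzene ring, the oxygen O9 and the vinyl carbon C5. The benzene ring carries a fluorine meta to the ring carbon attached to C8, and neither the ring nor the fluorine takes part in the bond changes. C5 bears one hydrogen and is double-bonded to C1, a terminal methylene carbon. O9 joins C8 to C2, and C2 is triple-bonded to N7, the terminal nitrogen of the cyanate group.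

Four bonds change their order. C2-O9 rises to a double bond. N7-C2 drops from a triple to a double bond. C8-C5 rises to a double bond, and C5-C1 drops to a single bond. At the saddle point the reacting atoms form a ring of six atoms, running N7, C1, C5, C8, O9, C2.

New in the product are the isocyanate group, attached through N7 to the methylene carbon C1, and the double bond C8-C5, drawn cis. C8 now bears a hydrogen and the benzene ring, has lost its oxygen, and is no longer a stereocentre.

Gas phase, electronic energies, barriers from the reactant at its lowest located minimum; the geometries come from B3LYP-D3(BJ)/def2-SVP. This step's barrier reads 20.2 kcal/mol at M06-2X/def2-TZVP and 18.4 kcal/mol at ωB97M-V/def2-TZVP, a move by -1.8 kcal/mol. For that change the class's median is -2.2 kcal/mol over 165 steps computed alike; eight of ten lie between -2.8 kcal/mol and -1.1 kcal/mol; this step lies inside that span. In eight of ten or more of these steps the class's median, added to the barrier at M06-2X/def2-TZVP, gave the barrier at ωB97M-V/def2-TZVP to within 1.1 kcal/mol: on a next step of the class computed alike allow for that much. For this step too the sum came within the allowance: 18.0 kcal/mol, 0.4 kcal/mol from its barrier at ωB97M-V/def2-TZVP.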